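`N#C/[CH:7]=[CH:4]/[CH:2]=[CH2:6].O=C(C(F)(F)F)[CH:9]=[CH2:8]>>N#C[C@H:7]1[CH:4]=[CH:2][CH2:6][C@H:9](C(=O)C(F)(F)F)[CH2:8]1`

`C/[CH:7]=[CH:4]/[CH:2]=[CH2:6].O=C(C(F)(F)F)[CH:9]=[CH2:8]>>C[C@@H:7]1[CH:4]=[CH:2][CH2:6][C@@H:9](C(=O)C(F)(F)F)[CH2:8]1`

Read from left to right, both reactions drawn here are of one class: each is a Diels-Alder reaction.

The cyano member bears a cyano group on C7, and the methyl member bears a methyl group on that atom: this is the single change between the two structures. In both members the diene is an open chain of four carbons, C6, C2, C4 and C7, drawn with double bonds at C6-C2 and C4-C7; C6 is a methylene end and C7 is the other end of the chain. The second molecule, identical in both members, is a ketone whose carbonyl carbon carries a trifluoromethyl group and C9, and C9 is double-bonded to the methylene end C8. Two bonds form, C6-C9 and C7-C8. C6-C2, C4-C7 and C9-C8 each drop to a single bond, and C2-C4 rises to a double bond. The changed group sits directly on a reacting atom: C7 is one terminus of the new bond C7-C8. Each product is a cyclohexene whose ring of six carbons runs C7, C4, C2, C6, C9, C8, with its double bond at C2-C4. C7 carries the changed group, C9 carries the trifluoroacetyl group, and the methylene C8 lies between them.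

The numbers compared are electronic energies in the gas phase; both levels use one set of geometries, optimised at B3LYP-D3(BJ)/def2-SVP; both members' barriers are counted from the separated molecules; which barrier is the lower is said only for gaps over 1.0 kcal/mol. The members are compared by their exo transition states, and the endo ones are left out.

For the cyano member the barrier at M06-2X/def2-TZVP is 15.4 kcal/mol, for the methyl member it is 13.1 kcal/mol; between the two lies a gap of 2.3 kcal/mol, the methyl member being the lower.

The cyano member comes to a barrier of 16.5 kcal/mol at ωB97M-V/def2-TZVP, the methyl member to one of 14.5 kcal/mol: the two lie 2.0 kcal/mol apart, and the methyl member has the lower barrier.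

The cyano member's barrier moves by +1.1 kcal/mol from M06-2X/def2-TZVP to ωB97M-V/def2-TZVP, the methyl member's by +1.4 kcal/mol; the gap between the two, counted as the methyl member's barrier less the cyano member's, changes from -2.3 kcal/mol to -2.0 kcal/mol, by 0.3 kcal/mol.

Over 3,577 counted pairs, made of 3,821 reactions of this class, a gap moves by 0.2 kcal/mol in the median where a barrier moves by 0.8 kcal/mol (sizes alone), and by 0.3 kcal/mol or less in eight pairs of ten; of the 1,957 pairs whose gap is called at M06-2X/def2-TZVP, the order at ωB97M-V/def2-TZVP is the same in 1,832, the reverse in none and too close to call in 125; this pair is one of those counted.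

If a further pair of this class is in question, the estimate of the gap at ωB97M-V/def2-TZVP is the gap at M06-2X/def2-TZVP, to within 0.3 kcal/mol in eight cases of ten; a barrier by itself moves by 0.8 kcal/mol in the median, at least twice as far as a gap (0.2 kcal/mol); these numbers are on the change of level alone, not on how true either level is.

Here the gap moves by 0.3 kcal/mol, which is within the allowance of 0.3 kcal/mol; the order of the two holds, with the methyl member the lower at M06-2X/def2-TZVP as at ωB97M-V/def2-TZVP.

How often such an estimate holds was counted on some computed cases of the class; for further cases it may hold less often.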